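Student: How do I read this step from the drawing alone?

Tutor: Ask one thing: which bond must form, and how far apart do its two carbons stand at the saddle point? Begin with the reaction as drawn: `c1cccc2c1c(C(=O)Nc1cc(C(c3[c:5]c(N(C[CH:1]=[CH2:8])C(=O)c4cccc5c4cccc5)c(cc3)O)=O)ccc1O)ccc2>>c12c(cccc2)c(ccc1)C(=O)N1c2[c:5](c(ccc2O)C(=O)c2cc(NC(=O)c3c4c(ccc3)cccc4)c(cc2)O)[CH2:8][CH:1]C1`. As drawn, the step is a six-membered ring closure by an aryl radical onto an allyl group.

Now read the left side slowly. C5 is the ring carbon with the open valence. Its two ring neighbours carry the ketone carbonyl and the amide nitrogen. A hydroxyl group sits on the next ring carbon beyond the nitrogen-bearing one. The nitrogen itself bears a naphthoyl group and the allyl group, whose double bond runs from C1 to the terminal carbon C8. On the right side, C8 is bonded to C5, and the open valence sits on C1. So one bond forms, C8-C5, and C8-C1 drops to a single bond. Nothing is drawn as breaking.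

Two questions are open. How long is C8-C5 at the saddle point, and how much has C8-C1 stretched there? The transition state shows C8-C5 at 2.38 Å in the transition structure and C8-C1 at 1.34 Å at the transition state. The drawn double bond, for comparison, has C8-C1 measuring 1.32 Å in the path's first minimum. The closed ring has C8-C5 of length 1.51 Å at the end of the path and C8-C1 at 1.49 Å at the path's product end.

What remains is the energy: how large is the barrier, and where does the step come out? For the energies, barriers count from the starting minimum, in gas-phase free energy (Grimme's treatment of low modes, at 298 K and 1 atm). OrbMol v2 (a neural network potential) gave the structures and energies. In the calculation the ring closure has a barrier of 7.7 kcal/mol. The computed step comes out with a reaction energy of -33.7 kcal/mol, between the minima at either end. The path was traced from one initial conformer. The potential was fitted to ωB97M-V/def2-TZVPD.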